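`C[CH:7]=[C:9]=O.COC(=O)OC[CH:3]=[O:2]>>COC(=O)OC[C@@H:3]1[C@H:7](C)[C:9](=O)[O:2]1`

`O=[C:9]=[CH:7]F.COC(=O)OC[CH:3]=[O:2]>>COC(=O)OC[C@@H:3]1[C@H:7](F)[C:9](=O)[O:2]1`

The two reactions drawn here belong to one class: read from left to right, each is a [2+2] cycloaddition of a ketene with a carbonyl compound to a beta-lactone.

One group separates the two reactions: C7 of the ketene carries a methyl group in the methyl member and a fluorine atom in the fluoro member. In each ketene, C7 also holds one hydrogen and is doubly bonded to C9, which is in turn doubly bonded to an oxygen atom. The partner is the same aldehyde in both members. Its carbonyl carbon C3 is doubly bonded to O2, holds one hydrogen and is attached to a methylene group that bears a methyl carbonate. Two bonds form in both members: C7-C3 and C9-O2. C7-C9 drops to a single bond, C3-O2 drops to a single bond, and no bond breaks. The changed group stands directly on C7, an atom of the new bond C7-C3. Each product is a beta-lactone whose four-membered ring contains C3, C7, C9 and O2. C9 keeps its double bond to the oxygen atom outside the ring, and C3 bears the methylene group with its methyl carbonate. C7 bears one hydrogen and either the methyl group or the fluorine atom. C3 and C7 are stereocentres, each drawn with a defined configuration.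

Either member's barrier starts from the separated molecules; electronic energy and the gas phase hold for every barrier here; both levels are asked on one set of geometries, optimised at B3LYP-D3(BJ)/def2-SVP; a gap is called only where it is larger than 1.0 kcal/mol.

The barriers at M06-2X/def2-TZVP are 23.1 kcal/mol for the methyl member and 15.2 kcal/mol for the fluoro member: the fluoro member has the lower one, by 7.9 kcal/mol.

At ωB97M-V/def2-TZVP the barrier is 21.9 kcal/mol for the methyl member and 13.7 kcal/mol for the fluoro member: the fluoro member has the lower one, by 8.2 kcal/mol.

With the change of level the methyl member's barrier moves by -1.2 kcal/mol and the fluoro member's by -1.5 kcal/mol; with its sign, as the fluoro member's barrier less the methyl member's, the gap reads -7.9 kcal/mol and then -8.2 kcal/mol: a move of 0.3 kcal/mol.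

Across 461 counted pairs of 357 reactions in this class, barriers move by 1.0 kcal/mol in the median, gaps by 0.2 kcal/mol, each taken without its sign; in eight of ten pairs the gap moves by 0.6 kcal/mol at most; 335 of the pairs have a gap that is called at M06-2X/def2-TZVP: at ωB97M-V/def2-TZVP the order is kept in 322 of these, turned round in none and too close to call in 13; this pair is among those counted.

Where a further pair of the class comes in, carry the gap over from M06-2X/def2-TZVP to ωB97M-V/def2-TZVP unchanged and allow 0.6 kcal/mol, which covers eight cases of ten; against a gap's 0.2 kcal/mol, a barrier's own median move is 1.0 kcal/mol: twice as much or more; how true either level is lies outside these numbers.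

Worked on this pair: a move of 0.3 kcal/mol, within the 0.6 kcal/mol that eight of ten keep; and the order stands: the lower barrier is the fluoro member's at M06-2X/def2-TZVP and at ωB97M-V/def2-TZVP.

How often such an estimate holds was counted on some computed cases of the class; for further cases it may hold less often.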